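The forecaster had the structures, the list of bonds that change, the level and the medium in front of it, and you start from the same place. It had no number from the calculation: no energy, no distance, no bond order. Here is the step as drawn: `C=[C:3]1CC(=O)[C:9]1(O)/[CH:2]=[N:6]/O>>C=[C:3]1CC(=O)[C:9](O)=[CH:2][N:6]1O`. What can you read off it? In the reactant a four-membered ring holds C3, C9, a ketone carbon and a methylene carbon. C3 bears an exocyclic methylene group. C9 bears a hydroxyl group and also the side chain that begins at C2. In that side chain C2 is double-bonded to N6, and N6 carries a hydroxyl group. Now look across to the product. C9-C3 breaks and N6-C3 forms. C9-C2 rises to a double bond and N6-C2 drops to a single bond. The four-membered ring has become a six-membered ring that also holds C2 and N6.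

What would somebody make of that with no computer at hand? The forecaster reasoned that this shift of C3 from C9 to N6 would have no favourable orbital pathway of the pericyclic type. It expected a polarised transition state for that reason. It argued that the hydroxyl group on C9 would stabilise positive character as the old bond lengthened. It thought that the lone pair on N6 was well placed to attack C3. The forecaster reasoned that the gas phase would give no support to separated charge. It expected the opening of the four-membered ring to offset part of the barrier. The forecaster guessed a figure for the barrier and a length for each of the two bonds at the transition state. It concluded that both partial bonds would be of comparable extent and that the transition state would be central.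

So what does the calculation say? Let me fix the terms: unless something else is named, an energy here is an electronic energy at ωB97M-V/def2-TZVP on geometries from B3LYP-D3(BJ)/def2-SVP in the gas phase, and a barrier is counted from the minimum at the reactant end of the path. How high is the pass? Here the barrier in electronic energy above the minimum at the reactant end of the path in the gas phase, always with the saddle point and the minima on both sides as optimised at B3LYP-D3(BJ)/def2-SVP, comes to 50.0 kcal/mol at B3LYP-D3(BJ)/def2-SVP, 57.7 kcal/mol at M06-2X/def2-TZVP and 58.7 kcal/mol at ωB97M-V/def2-TZVP. For the barrier, the blind forecast of 38.0 kcal/mol for the barrier in electronic energy above the minimum at the reactant end of the path at ωB97M-V/def2-TZVP//B3LYP-D3(BJ)/def2-SVP in the gas phase lies 20.7 kcal/mol under the calculated value. And the balance of the whole step? You get a -17.3 kcal/mol reaction energy in electronic energy between the minima at the two ends of the path at ωB97M-V/def2-TZVP//B3LYP-D3(BJ)/def2-SVP in the gas phase.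

Now to the geometry. At the transition state the reacting atoms form a ring of four atoms. Take the breaking bond: you begin with C9-C3 measuring 1.54 Å at the reactant end of the path and arrive at C9-C3 measuring 2.34 Å at the transition state. The forecast of 2.10 Å for C9-C3 is 0.24 Å shorter than the calculated value. The nitrogen end of the shift finishes with N6-C3 measuring 1.40 Å at the product end of the path and passes through N6-C3 measuring 2.24 Å at the transition state. The forecast of 2.00 Å for N6-C3 is 0.24 Å shorter than the calculated value.

How far have the bonds come at that point? For this question, the bond orders are of Wiberg's kind, in the IAO basis and the charges are IAO charges, at B3LYP-D3(BJ)/def2-SVP. The calculation assigns a bond order of 0.27 for N6-C3 at the transition state and a bond order of 0.36 for C9-C3. In the side chain you find a bond order of 1.19 for C9-C2 and a bond order of 1.63 for N6-C2. N6-C3 has made 25% of its change in bond order, and C9-C3 has made 62% of its change in bond order. At the transition state, N6-C3 is less advanced than C9-C3, and along the path C9-C3 changes before N6-C3. Along the path the bonds change in one stage. On average the two forming and breaking bonds stand at 44% of their change in bond order at the transition state, alongside a synchronicity of 0.57 at the transition state. The blind forecast that the transition state would be central holds: this is a central transition state.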